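What did the forecaster have in front of it? The two drawn structures, the list of bonds that change, the method and the medium. No energy, no length, no bond order. I start from the same place.

The reactant is `C[C:6](=O)[C:9](C)(C)[N:1]=[C:8]=O`. C9 is a quaternary carbon. It bears two methyl groups, the acetyl carbon C6 and the isocyanate nitrogen N1. N1 is doubly bonded to C8, and C8 carries its own oxygen. The product is `C[C:6](=O)[N:1]1[C:8](=O)[C:9]1(C)C`. Now the acetyl group is on nitrogen, and N1, C8 and C9 make a ring of three atoms.

I go through the bonds one at a time. C9-C6 breaks. C6-N1 forms. C9-C8 forms. N1 stays attached to C9 throughout. N1-C8 drops to a single bond. The reacting atoms are C6, C9, C8 and N1, and at the saddle point they form a ring of four atoms.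

Now the forecast. The forecaster pictured the acetyl carbon bridging N1 and C9 while C9 leans toward C8. It reasoned that the nitrogen lone pair could push into the ketone carbonyl and start the new amide bond. It thought that the two methyl groups would help C9 carry positive character as its bond to the acetyl carbon lengthens. The forecaster judged these driving forces to be weak. It argued that a three-membered lactam would be costly to build, and that the isocyanate would have to bend and give up its cumulated character. The forecaster reasoned that an acyl shift through a bridged arrangement should be expensive, so it expected a high barrier. It expected the cost of the ring to push the saddle point toward the product side, so the guess was a late transition state. The new amide bond was expected to be already fairly short there. The new ring bond should still be clearly longer than a normal single bond.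

That is the forecast. Now the calculation, item by item.

I take geometry before energy, and the ring bond comes up as my opening question. How close has C9 come to C8? The optimised saddle point has a C9-C8 distance of 1.59 Å at the transition state, and the path ends with a C9-C8 distance of 1.49 Å at the product end of the path. On this ring bond, the blind forecast of 2.05 Å for C9-C8 at the transition state came out 0.46 Å too long.

Next the amide bond. The saddle point shows a C6-N1 distance of 1.68 Å, against a C6-N1 distance of 1.41 Å at the product end of the path. The blind forecast of 1.95 Å for C6-N1 at the transition state came out 0.27 Å too long.

Then the bond that gives way. It starts with a C9-C6 distance of 1.56 Å at the reactant end of the path and reaches a C9-C6 distance of 1.79 Å at the transition state.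

Lengths alone do not tell me how far each bond has come. I need bond orders, and a convention for them: by bond order is meant the Wiberg bond order in the IAO basis, by charge the IAO charge, at B3LYP-D3(BJ)/def2-SVP. I find C9-C8 with a bond order of 0.66 at the transition state and C6-N1 with a bond order of 0.55. The breaking bond appears as C9-C6 with a bond order of 0.51, and the isocyanate bond as N1-C8 with a bond order of 1.43.

How far along is that? C9-C8 stands at 73% of its change in bond order. C6-N1 stands at 52% of its change in bond order, and C9-C6 stands at 45% of its change in bond order. Averaging over them, the three forming and breaking bonds have made 57% of their change in bond order on average. The spread among the bonds is expressed as a synchronicity of 0.86 at the transition state, and along the path the bonds change in one stage. Where on the path does the saddle point lie? The blind forecast that the transition state would be late does not hold: this is a central transition state.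

Energy is what remains. I fix the convention once: what follows is electronic energy at M06-2X/def2-TZVP on geometries from B3LYP-D3(BJ)/def2-SVP in the gas phase wherever nothing else is named, with each barrier counted from the minimum at the reactant end of the path. The two ends of the path are separated by a 22.8 kcal/mol reaction energy in electronic energy between the minima at the two ends of the path at M06-2X/def2-TZVP//B3LYP-D3(BJ)/def2-SVP in the gas phase. The climb to the saddle point comes out as a barrier of 79.0 kcal/mol in electronic energy above the minimum at the reactant end of the path at M06-2X/def2-TZVP//B3LYP-D3(BJ)/def2-SVP in the gas phase. For that height, the blind forecast of 42.0 kcal/mol for the barrier in electronic energy above the minimum at the reactant end of the path at M06-2X/def2-TZVP//B3LYP-D3(BJ)/def2-SVP in the gas phase came out 37.0 kcal/mol too low.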